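`[cH:1]1[cH:2][n:8][n:6][cH:10][n:7]1.COB(OC)/[CH:4]=[CH:5]/C>>COB(OC)[C@@H:4]1[C@H:10]2[N:6]=[N:8][C@H:2]([CH:1]=[N:7]2)[C@H:5]1C`

`[cH:1]1[cH:2][n:8][n:6][cH:10][n:7]1.C/[CH:5]=[CH:4]/Sc1ccccc1>>C[C@H:5]1[C@@H:2]2[CH:1]=[N:7][C@@H:10]([N:6]=[N:8]2)[C@@H:4]1Sc1ccccc1`

Read from left to right, both reactions drawn here are of one class: each is a Diels-Alder reaction of an azine with an alkene or allene.

The dimethoxyboryl member and the phenylthio member differ in one group on the alkene: the dimethoxyboryl member carries a boron atom bearing two methoxy groups, and the phenylthio member carries a sulfur atom bearing a phenyl ring. The partner common to both is an azine, a six-membered ring of three carbons and three nitrogens. Going round that ring, the atoms run C1, C2, N8, N6, C10, N7. The alkene in each member is a propene chain with its two substituents drawn trans across C5-C4: a methyl group on C5 and the varied group on C4.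

In both members two bonds form, C2-C5 and C10-C4, and no bond breaks as drawn. C5-C4 drops to a single bond. C2-N8, N6-C10, C1-C2 and C10-N7 each drop to a single bond, while N8-N6 and C1-N7 each rise to a double bond. The varied group is attached directly to C4, a reacting atom, through boron in one member and through sulfur in the other.

Each product is a bicycle with C2 and C10 as bridgeheads, linked by three bridges of two atoms each: N6 and N8, N7 and C1, and C4 and C5. The varied group stays on C4, next to the bridgehead C10, and the methyl group stays on C5.

The kind of energy and the medium stay the same throughout: electronic energy, in the gas phase; either member's barrier starts from the separated molecules; no lower barrier is named where the two lie within 1.0 kcal/mol; the geometries come from B3LYP-D3(BJ)/def2-SVP for both levels.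

The barriers at B3LYP-D3(BJ)/def2-SVP are 13.3 kcal/mol for the dimethoxyboryl member and 17.2 kcal/mol for the phenylthio member; the gap is 3.9 kcal/mol, and the lower barrier is the dimethoxyboryl member's.

At ωB97M-V/def2-TZVP one finds a barrier of 17.3 kcal/mol for the dimethoxyboryl member and of 22.1 kcal/mol for the phenylthio member: the two lie 4.8 kcal/mol apart, and the dimethoxyboryl member has the lower barrier.

Between B3LYP-D3(BJ)/def2-SVP and ωB97M-V/def2-TZVP the two barriers move by +4.0 kcal/mol (the dimethoxyboryl member) and +4.9 kcal/mol (the phenylthio member); with its sign, as the phenylthio member's barrier less the dimethoxyboryl member's, the gap reads +3.9 kcal/mol and then +4.8 kcal/mol: a move of 0.9 kcal/mol.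

With 406 pairs of 314 reactions of this class counted, by size, the median move is 4.0 kcal/mol for a barrier and 0.6 kcal/mol for a gap, and eight gaps of ten move by 1.5 kcal/mol or less; 254 of the pairs have a gap that is called at B3LYP-D3(BJ)/def2-SVP: at ωB97M-V/def2-TZVP the order is kept in 202 of these, turned round in 7 and too close to call in 45; this pair is one of those counted.

Should a further pair of this class come up, the gap at ωB97M-V/def2-TZVP is usually found within 1.5 kcal/mol of the gap at B3LYP-D3(BJ)/def2-SVP; a barrier by itself moves by 4.0 kcal/mol in the median, at least twice as far as a gap (0.6 kcal/mol); what is counted is how the change of level carries through a pair, not the error of either level.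

This pair's gap moves by 0.9 kcal/mol, within the 1.5 kcal/mol that eight of ten keep; the order of the two holds, with the dimethoxyboryl member the lower at B3LYP-D3(BJ)/def2-SVP as at ωB97M-V/def2-TZVP.

How often such an estimate holds was counted on some computed cases of the class; for further cases it may hold less often.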